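Student: For `C/[CH:7]=[C:8](\C)O[C:6](=O)[NH:9]N>>C[CH:7]([C:8]1(C)O[C:6]1=O)[NH:9]N`, what does the barrier read in two kinds of calculation, and what should I allow for on a next step of this class?

Tutor: Two bonds have to be made, C6-C8 and N9-C7, one has to be broken, N9-C6, and C8-C7 drops to a single bond. A class here gathers steps in which the same bonds change; in this step a carbon-carbon bond forms, a carbon-nitrogen bond forms, a carbon-nitrogen bond breaks and a carbon-carbon double bond becomes a single bond; its fellow members are steps that start from one molecule, from two public data sets, recomputed here. Membership goes by the changing bonds and by which of them share an atom, not by what else the molecule bears; the largest member has 10 non-hydrogen atoms.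

The reactant `C/[CH:7]=[C:8](\C)O[C:6](=O)[NH:9]N` is an open chain. C7 carries a methyl group and one hydrogen and is double-bonded to C8. C8 carries a second methyl group and an oxygen, and that oxygen leads on to C6. C6 is a carbonyl carbon, bonded to this oxygen, to its own carbonyl oxygen and to N9. N9 carries one hydrogen and a terminal amino group. At the saddle point the reacting atoms form a ring of four atoms. In the product `C[CH:7]([C:8]1(C)O[C:6]1=O)[NH:9]N`, the new bond C6-C8 closes a three-membered ring of C6, C8 and the oxygen between them. C6 now bears only its two oxygens and C8, C8 bears its methyl group, the ring oxygen, C6 and C7, and C7 bears its methyl group, one hydrogen, C8 and N9.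

Counted from the minimum at the reactant end of the path: electronic energies, gas phase, geometries from B3LYP-D3(BJ)/def2-SVP throughout. This step's barrier reads 77.7 kcal/mol at M06-2X/def2-TZVP and 76.4 kcal/mol at ωB97M-V/def2-TZVP, a move by -1.3 kcal/mol. Its class, 182 steps computed alike, has a median of -1.1 kcal/mol for that change, with eight of ten from -2.2 kcal/mol to -0.2 kcal/mol: this step lies inside that span. Add the class's median to a barrier at M06-2X/def2-TZVP: in eight of ten or more of these steps the sum lay within 1.1 kcal/mol of the barrier at ωB97M-V/def2-TZVP; on a next step of the class allow for as much. Taken as it is, this step's barrier at M06-2X/def2-TZVP misses the one at ωB97M-V/def2-TZVP by 1.3 kcal/mol; adding the median gives 76.6 kcal/mol and leaves 0.2 kcal/mol: within the allowance. The 182 steps counted include this step.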